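The forecaster could see the drawn structures, the list of bonds that change, the method and the medium; no computed energy, length or bond order was available to it. The reactant `C/[CH:5]=[CH:1]/[CH2:3][O:7]/[CH:8]=[CH:4]\F` is an ether in which O7 links the methylene carbon C3 of a four-carbon alkenyl chain to the vinyl carbon C8. C8 is doubly bonded to C4, and C4 carries the fluorine. At the other end, C5 carries the methyl group and is doubly bonded to C1. In the product `C[C@H:5]([CH:1]=[CH2:3])[C@@H:4](F)[CH:8]=[O:7]` C4-C5 forms and O7-C3 breaks. C8-O7 rises to a double bond and C3-C1 rises to a double bond. C4-C8 drops to a single bond and C1-C5 drops to a single bond. The six reacting atoms close a ring of six atoms at the transition state, in the chair shape.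

The forecaster reasoned that the new bond joins two substituted ends, and it reasoned that this should put the barrier somewhat above that of the unsubstituted parent rearrangement. The fluorine on the vinyl end was expected to add to the barrier as well. The forecaster thought that both partial bonds would be long. It reasoned that the fluorine should let bond breaking run slightly ahead of bond formation, so the forming carbon-carbon contact was expected to be longer than the breaking carbon-oxygen contact. The forecaster argued that the carbonyl group of the product should make the step release energy, which would pull the transition state toward the reactant side.

The geometry comes first. The optimised saddle point, with a single imaginary frequency of 416i cm-1, has C4-C5 at 2.37 Å at the transition state. On this forming contact, the forecast of 2.25 Å for C4-C5 is 0.12 Å shorter than the calculated value and counts as a hit. The ether bond starts with O7-C3 at 1.43 Å at the reactant end of the path, and the saddle point has O7-C3 at 1.99 Å at the transition state. The forecast of 1.95 Å for O7-C3 is 0.04 Å shorter than the calculated value and counts as a hit.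

The height of the saddle point needs a convention: unless something else is named, an energy here is an electronic energy at B3LYP-D3(BJ)/def2-TZVP on geometries from B3LYP-D3(BJ)/def2-SVP in the gas phase, and a barrier is counted from the reactant at its lowest located minimum. The product side lies at a reaction energy of -19.0 kcal/mol in electronic energy between the separate, relaxed molecules of the two sides at B3LYP-D3(BJ)/def2-TZVP//B3LYP-D3(BJ)/def2-SVP in the gas phase. The climb to the chair structure is a barrier in electronic energy above the reactant at its lowest located minimum at B3LYP-D3(BJ)/def2-TZVP//B3LYP-D3(BJ)/def2-SVP in the gas phase that comes to 23.0 kcal/mol. As to that height, the blind forecast of 30.0 kcal/mol for the barrier in electronic energy above the reactant at its lowest located minimum at B3LYP-D3(BJ)/def2-TZVP//B3LYP-D3(BJ)/def2-SVP in the gas phase lies 7.0 kcal/mol over the calculated value.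

The remaining question is where on the path the saddle point stands. For this, bond orders are Wiberg bond orders in the IAO basis and charges are IAO charges, at B3LYP-D3(BJ)/def2-SVP. The calculation finds a C4-C5 bond order of 0.28 at the transition state and an O7-C3 bond order of 0.38. Set against the product values, C4-C5 has covered 29% of the way to its product bond order, and O7-C3 has covered 59% of the way to its product bond order. In the same measure, on average the two forming and breaking bonds stand at 44% of their change in bond order. Concerning the position, the blind forecast that the transition state would be early does not hold: the transition state is central.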